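`[H]/N=C(\C#N)[O:1][CH2:9][CH3:7]`

Let us start with the bonds, written up here by their labels. C9-H9 breaks, C7-C9 breaks, and C7-H9 forms. The whole step reads `[H]/N=C(\C#N)[O:1][CH2:9][CH3:7]>>[H]/N=C(\C#N)[O+:1]=[CH-:9].[CH4:7]`. On the left stands `[H]/N=C(\C#N)[O:1][CH2:9][CH3:7]`, an ethyl group hanging on O1, with the imine carbon and its cyano group on the other side of that oxygen. C9 is the methylene carbon next to O1, and C7 is the methyl carbon at the end of the chain. H9 sits on C9 at the start and on C7 at the finish.

What leaves, then, is methane, `C`, built from the methyl group and a hydrogen taken from its own neighbour. What stays is `[H]/N=C(\C#N)[O+:1]=[CH-:9]`, where C9 keeps a single hydrogen and is drawn with a formal negative charge, next to a formal positive charge on O1. As drawn, C9-O1 rises to a double bond.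

Only three atoms carry the event: C9, C7 and H9. At the saddle point these reacting atoms form a ring of three atoms, the hydrogen bridging the two carbons while the carbon-carbon link opens.

Now we need energies, and we fix our convention before anything goes on the board: barriers are counted from the minimum at the reactant end of the path; unless something else is named they are given in electronic energy, in the gas phase, at B3LYP-D3(BJ)/def2-SVP. All geometries, the saddle point's and those of the minima on either side, come from that one level; the others are single points on them.

How high is the climb out of the reactant minimum? The calculation gives a 93.3 kcal/mol barrier in electronic energy above the minimum at the reactant end of the path at B3LYP-D3(BJ)/def2-SVP in the gas phase. And where does the path end? The calculation gives a reaction energy of 85.7 kcal/mol in electronic energy between the minima at the two ends of the path at B3LYP-D3(BJ)/def2-SVP in the gas phase.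

How much does the number move when the level changes? We begin with the same functional and basis set, taking away only the dispersion correction, and the calculation gives a 93.4 kcal/mol barrier in electronic energy above the minimum at the reactant end of the path at B3LYP/def2-SVP//B3LYP-D3(BJ)/def2-SVP in the gas phase. As for that correction, at B3LYP-D3(BJ)/def2-SVP, in electronic energy, the D3(BJ) dispersion term moves the barrier, counted from the minimum at the reactant end of the path, by 0.1 kcal/mol, which counts as about the same.

Next we change the functional and the basis set. The calculation gives a 96.6 kcal/mol barrier in electronic energy above the minimum at the reactant end of the path at M06-2X/def2-TZVP//B3LYP-D3(BJ)/def2-SVP in the gas phase, alongside a reaction energy of 85.7 kcal/mol in electronic energy between the minima at the two ends of the path at M06-2X/def2-TZVP//B3LYP-D3(BJ)/def2-SVP in the gas phase. Against the geometry's own level, going from B3LYP-D3(BJ)/def2-SVP to M06-2X/def2-TZVP//B3LYP-D3(BJ)/def2-SVP, in electronic energy in the gas phase, raises the barrier, counted from the minimum at the reactant end of the path, by 3.3 kcal/mol.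

One functional remains, with that same basis set. Here the calculation gives a 95.8 kcal/mol barrier in electronic energy above the minimum at the reactant end of the path at ωB97M-V/def2-TZVP//B3LYP-D3(BJ)/def2-SVP in the gas phase, alongside a reaction energy of 83.9 kcal/mol in electronic energy between the minima at the two ends of the path at ωB97M-V/def2-TZVP//B3LYP-D3(BJ)/def2-SVP in the gas phase. For the barrier, going from B3LYP-D3(BJ)/def2-SVP to ωB97M-V/def2-TZVP//B3LYP-D3(BJ)/def2-SVP, in electronic energy in the gas phase, raises the barrier, counted from the minimum at the reactant end of the path, by 2.5 kcal/mol.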